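`CCC[C@@:3]1(C)[CH2:1][C:7](=O)[O:8]1`

On C3 of the lactone `CCC[C@@:3]1(C)[CH2:1][C:7](=O)[O:8]1` sit a methyl group and a propyl group, and the same carbon is bonded to the ring oxygen O8. Next to C3 stands the methylene carbon C1, which links it to C7. C7 is the carbonyl carbon: it carries the carbonyl oxygen and is also bonded to O8. Counted around the drawn molecule, the ring has four atoms, three carbons and one oxygen. The step as drawn is `CCC[C@@:3]1(C)[CH2:1][C:7](=O)[O:8]1>>CCC[C:3](C)=[CH2:1].O=[C:7]=[O:8]`. The step drawn here, read from left to right, is a loss of carbon dioxide from a beta-lactone ([2+2] cycloreversion to an alkene). On the right stand the alkene `[CH2:1]=[C:3](C)CCC` and carbon dioxide `O=[C:7]=[O:8]`. The methyl and propyl groups stay on C3 in the alkene, and C1 becomes its methylene end. C1-C7 breaks, and C3-O8 breaks. C1-C3 rises to a double bond. O8-C7 rises to a double bond as well. No bond appears between atoms that are unbonded in the reactant, and every change falls on the four bonds of the ring.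

From these structures one would expect the two breaking bonds to differ. The forecaster reasoned that stretching C3-O8 would leave cationic character on C3. The methyl and propyl groups were expected to stabilise that character. O8 and the carbonyl oxygen should meanwhile take on a carboxylate-like distribution of charge. The forecaster pictured C1-C7 as a plain single bond beside a carbonyl group. Its cleavage should become easy only once the fragment at C7 was ready to turn into linear carbon dioxide and C1 could hand its electron pair into the new double bond. The forecaster concluded that one transition state should carry the whole event in a single stage. At that saddle point C3-O8 was expected to have changed before C1-C7. The forecaster argued that both ring bonds would have to be largely broken and that the carbonyl group would have to bend toward linearity before the driving force could be released. The transition state should therefore lie roughly midway along the path, neither very early nor very late. The forecaster judged this step to be demanding, but it thought that the tertiary centre would temper the cost.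

The energy and the two breaking ring bonds can now be followed along the path. The level is B3LYP-D3(BJ)/def2-SVP in the gas phase and the energies are given in electronic energy, unless something else is named; a barrier is counted from the minimum at the reactant end of the path. The bond orders are of Wiberg's kind, in the IAO basis and the charges are IAO charges. A good place to look at the ring bonds is the middle of the stretch in which they change. 49% into the stretch of the path in which the bonds change, the electronic energy at B3LYP-D3(BJ)/def2-SVP in the gas phase stands at 32.8 kcal/mol above the minimum at the reactant end of the path; C1-C7 is 1.71 Å long (bond order 0.67), C3-O8 is 2.17 Å long (0.24).

Where on the path does the highest point lie? The transition state lies at 54% of the stretch of the path in which the bonds change. For the place of the saddle point, the blind forecast that the transition state would be central holds: judged by how far the bond changes have come, the transition state is central. That saddle point corresponds to a barrier in electronic energy above the minimum at the reactant end of the path at B3LYP-D3(BJ)/def2-SVP in the gas phase that comes to 33.3 kcal/mol. Beside it stands a barrier in electronic energy above the minimum at the reactant end of the path at ωB97M-V/def2-TZVP//B3LYP-D3(BJ)/def2-SVP in the gas phase that comes to 38.0 kcal/mol. The blind forecast of 41.0 kcal/mol for the barrier in electronic energy above the minimum at the reactant end of the path at B3LYP-D3(BJ)/def2-SVP in the gas phase lies 7.7 kcal/mol over the calculated value.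

In which sequence do the two ring bonds change? C3-O8 reaches half of its change at 37% of the stretch of the path in which the bonds change, and C1-C7 reaches half of its change at 60% of that stretch. At the transition state, C3-O8 is further along than C1-C7. On that question, the blind forecast that C3-O8 would change before C1-C7 along the path holds: along the path C1-C7 lags behind C3-O8. The forecast that the path would run in one stage holds: along the path the bonds change in one stage.

The ring bonds can be read once more at the close of the stretch in which they change, where the distance between the atoms of each bond is the thing to look at. 98% into the stretch of the path in which the bonds change, the electronic energy at B3LYP-D3(BJ)/def2-SVP in the gas phase stands at 9.4 kcal/mol above the minimum at the reactant end of the path; C1-C7 is 2.26 Å long (bond order 0.09), C3-O8 is 2.45 Å long (0.01). At 98% of that stretch the path is not yet at its end: the energy there lies 19.7 kcal/mol above the minimum at the product end of the path. The calculation gives a -10.3 kcal/mol reaction energy in electronic energy between the minima at the two ends of the path at B3LYP-D3(BJ)/def2-SVP in the gas phase.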